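`C[N:3]=[N+:2]=[N-:8].C[C:7]([N+](=O)[O-])=[CH2:4]>>C[N:3]1[N:2]=[N:8][C@:7](C)([N+](=O)[O-])[CH2:4]1`

`Clc1ccc([N:3]=[N+:2]=[N-:8])cc1.C[C:7]([N+](=O)[O-])=[CH2:4]>>C[C@:7]1([N+](=O)[O-])[N:8]=[N:2][N:3](c2ccc(Cl)cc2)[CH2:4]1`

Each of the two reactions drawn here, read from left to right, is a 1,3-dipolar cycloaddition of an azide to an alkene.

The single change between the two structures is the group on N3: the methyl member has a methyl group there, and the 4-chlorophenyl member has a benzene ring bonded to N3 through one ring carbon, with chlorine on the ring carbon para to that position. Each azide is a chain of three nitrogens, N3, N2 and N8, with the formal positive charge on the central N2 and the formal negative charge on the terminal N8. The partner is identical in the two members: an alkene whose C7 bears a methyl group and a nitro group and whose other end, C4, is a methylene carbon. Two bonds form, N3-C4 and N8-C7. No bond breaks as drawn. The C4-C7 double bond drops to a single bond, and N3-N2 drops to a single bond. The changed group therefore stands directly on an atom that gains a bond, the azide nitrogen that joins C4. Each product is a five-membered triazoline ring made up of N3, N2, N8, C7 and C4, with a double bond between N2 and N8. In that ring, N3 keeps its methyl or 4-chlorophenyl group, C4 is a ring methylene, and C7 carries the methyl and nitro groups and is drawn as a stereocentre in one configuration.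

The zero of both barriers is the separated molecules; a gap is called only where it is larger than 1.0 kcal/mol; the numbers compared are barriers at B3LYP-D3(BJ)/def2-SVP in the gas phase; no structure is optimised anew for the other kind of energy: geometries and harmonic frequencies are those of B3LYP-D3(BJ)/def2-SVP; 298.15 K and 1 atm, ideal gas, are the conditions of the free energies; two freely moving molecules have become one body at the saddle point, which trades translation and rotation for vibration, and the free energy counts this trade where the electronic energy does not.

The methyl member comes to a barrier of 10.1 kcal/mol in electronic energy, the 4-chlorophenyl member to one of 11.6 kcal/mol: the methyl member has the lower barrier, by 1.5 kcal/mol.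

In free energy, the methyl member has a barrier of 24.3 kcal/mol and the 4-chlorophenyl member one of 25.6 kcal/mol; between the two lies a gap of 1.3 kcal/mol, the methyl member being the lower.

From electronic energy to free energy the methyl member's barrier moves by +14.2 kcal/mol and the 4-chlorophenyl member's by +14.0 kcal/mol; the gap, the 4-chlorophenyl member's barrier less the methyl member's, goes from +1.5 kcal/mol to +1.3 kcal/mol: a move of 0.2 kcal/mol.

Taking the counted pairs of the class together, 490 pairs of 505 reactions, 13.8 kcal/mol is the median size of a barrier's move and 0.5 kcal/mol that of a gap's; eight of ten gaps move by 1.0 kcal/mol or less; among the 278 pairs with a called gap in electronic energy the order is the same in free energy for 222, the other way round for none and too close to call for 56; this pair is among those counted.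

Where a further pair of the class comes in, carry the gap over from electronic energy to free energy unchanged and allow 1.0 kcal/mol, which covers eight cases of ten; a barrier by itself moves by 13.8 kcal/mol in the median, at least twice as far as a gap (0.5 kcal/mol); these numbers leave aside how near the harmonic treatment comes to the truth.

This pair's gap moves by 0.2 kcal/mol, within the allowance of 1.0 kcal/mol; and the order stands: the lower barrier is the methyl member's in electronic energy and in free energy.

How often such an estimate holds was counted on some computed cases of the class; for further cases it may hold less often.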